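Which bonds change in the step `N#C[C:1]1=[C:3](C#N)[C@:9]2(c3ccccc3)[CH:8]=[CH:11][C@H:7]1[CH2:5][CH2:6]2>>N#C[c:1]1[c:3](C#N)[c:9](-c2ccccc2)[cH:8][cH:11][cH:7]1.[CH2:5]=[CH2:6]`, and how high is its barrier?

Two bonds have to break, C9-C6 and C7-C5, and no bond forms between atoms that stood apart in the reactant. Every other change is a change of order between atoms already joined. C5-C6 rises to a double bond, and that pair of carbons leaves as ethylene, `C=C`.

The reactant `N#C[C:1]1=[C:3](C#N)[C@:9]2(c3ccccc3)[CH:8]=[CH:11][C@H:7]1[CH2:5][CH2:6]2` is a bicycle. Its bridgeheads are C7, which bears a hydrogen, and C9, which bears the phenyl group. Three two-carbon bridges join them: C1 and C3, each with a cyano group and linked by a double bond; C11 and C8, each with one hydrogen and linked by a double bond; and C5 and C6, two methylene groups. The six carbons C1, C3, C9, C8, C11 and C7 already form a ring in the reactant, with two double bonds in it, C3-C1 and C11-C8, and with C7 and C9 as its two saturated carbons.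

Cutting C9-C6 and C7-C5 removes the methylene bridge. In the product `N#C[c:1]1[cH:7][cH:11][cH:8][c:9](-c2ccccc2)[c:3]1C#N` the same six carbons form a six-membered ring in which all six are unsaturated. C9 keeps the phenyl group and its neighbours C3 and C8, and C7 keeps its hydrogen and its neighbours C1 and C11. The substituents stay on their carbons: the cyano groups on the adjacent C1 and C3, the phenyl group on C9 next to C3, and hydrogens on C7, C8 and C11. Read in reverse, the drawn reaction is a Diels-Alder addition of ethylene across C7 and C9, which stand opposite each other in the ring. C9-C6 and C7-C5 break in the same step, and what remains to ask is what that step costs.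

Energies are electronic, at B3LYP-D3(BJ)/def2-SVP; the barrier is counted from the minimum at the reactant end of the path; each number in a solvent rests on single points at the gas-phase geometries and is set against the gas phase; 0.5 kcal/mol or less counts as about the same.

The calculation finds a barrier of 28.1 kcal/mol in the gas phase for this step.

In the conductor-like model acetonitrile lowers the barrier by 0.9 kcal/mol and toluene lowers it by 0.5 kcal/mol: the second counts as about the same as in the gas phase.

In SMD acetonitrile lowers the barrier by 0.5 kcal/mol and toluene raises it by 0.1 kcal/mol: both count as about the same as in the gas phase.

The two continuum models part most for toluene: SMD gives a barrier 0.6 kcal/mol higher than the conductor-like model.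

By charge is meant the IAO charge.

The labelled atoms are the ring carbons C1, C3, C7, C8, C9 and C11 and the methylene carbons C5 and C6; at them C9-C6 and C7-C5 break, C5-C6 rises to a double bond, and C9-C3, C9-C8, C1-C7, C7-C11, C3-C1 and C11-C8 end as bonds of the product's six-membered ring.

Signs aside, the labelled atoms bear about as much charge at the transition state as at the reactant end of the path.

Of every 100 steps computed alike whose labelled atoms bear about as much charge, signs aside, at the transition state, acetonitrile in the conductor-like model lowers the barrier in 46, leaves it about the same in 36 and raises it in 18: this step is one of the 46 with the lower barrier; in SMD acetonitrile leaves this step's barrier about the same.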